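What barrier does the step below have at each level of theory named, on geometries from a single optimisation?

Take the reactant side of `O=C[C@]1(F)C[C@H:8]2[CH:6]=[CH:9][C@@H:5]1[C:7](=O)[O:1]2>>O=[C:7]=[O:1].O=C[C@]1(F)C[CH:8]=[CH:6][CH:9]=[CH:5]1`. The carbonyl carbon C7 stands on C5 and carries O1, and O1 links it to C8, so C7 and O1 form a two-atom bridge between C5 and C8. C6 and C9 hold the double bond of the reactant and form a second bridge between the same two carbons. The third bridge is a methylene group on C8 and, on C5, the quaternary carbon that bears fluorine and the formyl group. Those two substituents thus sit next to C5, and each of C5 and C8 keeps one hydrogen.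

The step drawn here, read from left to right, is a retro-Diels-Alder loss of carbon dioxide from the bicyclic adduct of a 2-pyrone and an alkene.

As drawn, two bonds break, C5-C7 and C8-O1. O1-C7 rises to a double bond in the carbon dioxide that leaves. In the remaining ring, C5-C9 rises to a double bond, C6-C8 rises to a double bond, and C9-C6 drops to a single bond. The product ring has six atoms.

The saddle point and the minima on both sides were optimised at B3LYP-D3(BJ)/def2-SVP, and each other level named below is a single point on those geometries. How high is the barrier at the geometry's own level? What reaction energy goes with it? What does each single-point level give for this same saddle point?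

Energies are given in electronic energy at B3LYP-D3(BJ)/def2-SVP in the gas phase and a barrier is counted from the reactant at its lowest located minimum, unless something else is named.

The bicyclic reactant faces a 30.9 kcal/mol barrier at B3LYP-D3(BJ)/def2-SVP in the gas phase, in electronic energy, above the reactant at its lowest located minimum. The step comes with a reaction energy of -5.3 kcal/mol at B3LYP-D3(BJ)/def2-SVP in the gas phase, in electronic energy, between the separate, relaxed molecules of the two sides.

The first single-point level to take keeps the method of the geometry and changes the basis set. The step then has a 28.2 kcal/mol barrier at B3LYP-D3(BJ)/def2-TZVP//B3LYP-D3(BJ)/def2-SVP in the gas phase, in electronic energy, above the reactant at its lowest located minimum. For the two sides the calculation has a reaction energy of -12.8 kcal/mol at B3LYP-D3(BJ)/def2-TZVP//B3LYP-D3(BJ)/def2-SVP in the gas phase, in electronic energy, between the separate, relaxed molecules of the two sides. Set against B3LYP-D3(BJ)/def2-SVP, B3LYP-D3(BJ)/def2-TZVP//B3LYP-D3(BJ)/def2-SVP lowers the barrier, counted from the reactant at its lowest located minimum, by 2.7 kcal/mol; both barriers are in electronic energy in the gas phase.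

Turning to a third basis set, the step has a 30.8 kcal/mol barrier at B3LYP/6-31G(d)//B3LYP-D3(BJ)/def2-SVP in the gas phase, in electronic energy, above the reactant at its lowest located minimum. Its two sides are separated by a reaction energy of -10.0 kcal/mol at B3LYP/6-31G(d)//B3LYP-D3(BJ)/def2-SVP in the gas phase, in electronic energy, between the separate, relaxed molecules of the two sides. Set against B3LYP-D3(BJ)/def2-SVP, B3LYP/6-31G(d)//B3LYP-D3(BJ)/def2-SVP moves the barrier, counted from the reactant at its lowest located minimum, by 0.1 kcal/mol: the two values count as about the same; both barriers are in electronic energy in the gas phase.

The last level differs in method and in basis set. Here the saddle point stands at a 37.7 kcal/mol barrier at M06-2X/6-311+G(d,p)//B3LYP-D3(BJ)/def2-SVP in the gas phase, in electronic energy, above the reactant at its lowest located minimum. The two sides come out with a reaction energy of -4.4 kcal/mol at M06-2X/6-311+G(d,p)//B3LYP-D3(BJ)/def2-SVP in the gas phase, in electronic energy, between the separate, relaxed molecules of the two sides. Set against B3LYP-D3(BJ)/def2-SVP, M06-2X/6-311+G(d,p)//B3LYP-D3(BJ)/def2-SVP raises the barrier, counted from the reactant at its lowest located minimum, by 6.8 kcal/mol; both barriers are in electronic energy in the gas phase.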